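`[H]/[N:4]=[CH:3]/C(=C)[C:5](C)([OH:8])[CH:1]=C`

Six reacting atoms make up the ring at the saddle point: C1, C3, N4, H8, O8 and C5, in that order round it. The reaction as drawn: `[H]/[N:4]=[CH:3]/C(=C)[C:5](C)([OH:8])[CH:1]=C>>C=C([CH:3]([NH2:4])[CH:1]=C)[C:5](C)=[O:8]`. The steps classed with this one are steps that start from one molecule, taken from a public data set and computed anew; they share one pattern of bonds with it: a carbon-carbon bond forms, a hydrogen-nitrogen bond forms, a carbon-carbon bond breaks, a hydrogen-oxygen bond breaks, a carbon-oxygen single bond becomes a double bond and a carbon-nitrogen double bond becomes a single bond. The class takes in which changing bonds share an atom and leaves out all else in a structure; in size the members go up to 10 non-hydrogen atoms.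

The reactant is an open chain with a tertiary alcohol at its centre. C5 carries the hydroxyl oxygen O8 with its hydrogen H8, a methyl group, a vinyl group attached through C1, and an unlabelled carbon that bears a terminal methylene. That unlabelled carbon also carries C3, the carbon of an imine: C3 has one hydrogen and a double bond to N4, and N4 has one hydrogen of its own. In this one step, C5-C1 breaks and C3-C1 forms, which gives the vinyl group a new carbon to sit on. O8-H8 breaks and N4-H8 forms, which hands the hydroxyl hydrogen to the imine nitrogen. C5-O8 rises to a double bond and C3-N4 drops to a single bond. New in the product: C5 is a ketone carbon bearing the methyl group, and C3 bears the vinyl group, one hydrogen and an amino group whose N4 holds the former H8.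

The two barriers are taken from the minimum at the reactant end of the path; one level serves throughout, B3LYP-D3(BJ)/def2-SVP in the gas phase, for geometries and harmonic frequencies too; in this class one molecule passes through the saddle point. The energy that vibrations keep at absolute zero, the zero-point energy, differs between starting point and saddle point: that difference is added to the electronic barrier. This step's barrier: 55.9 kcal/mol in electronic energy, 52.2 kcal/mol with zero-point energy; the correction is -3.7 kcal/mol. Over 30 counted steps of the class: a median correction of -3.0 kcal/mol, -4.1 kcal/mol to -2.1 kcal/mol for four in five; this step's correction lies inside that range. For a further step of the class: its electronic barrier less 3.0 kcal/mol, margin 1.1 kcal/mol: enough in at least four of five counted steps. For this step the median correction gives 52.9 kcal/mol, the computed barrier 52.2 kcal/mol: a gap of 0.7 kcal/mol, inside the margin. This step's electronic barrier is better taken from ωB97M-V/def2-TZVP, which on the same geometries gives 63.3 kcal/mol.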